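Picture what the forecaster had in hand: two drawn molecules, the product, the list of bonds that change, and the question. What did it lack? Every number of the calculation. Let us put the same drawings before you.

For the names, partner A is `CC[C:4]#[N+:9][N-:2]C`, which bears N2, C4 and N9, and partner B is `[CH:7]1=[CH:8]C1`, which bears C7 and C8. Read partner A along its chain: an ethyl group sits on C4, C4 is drawn with a triple bond to N9, N9 carries the formal positive charge, and N2 carries the formal negative charge and a methyl group. Partner B is a ring of three carbons, and C7 and C8 are the two joined by the double bond. In the product `CC[C:4]1=[N:9][N:2](C)[C@H:7]2C[C@@H:8]12` you find a new ring of five atoms, fused to the three-membered ring, which is still there. What has to happen? C4-C8 forms and N2-C7 forms. The whole step, with labels, is `CC[C:4]#[N+:9][N-:2]C.C1[CH:8]=[CH:7]1>>CC[C:4]1=[N:9][N:2](C)[C@H:7]2C[C@@H:8]12`.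

Now the reasoning from the drawings alone. The forecaster reasoned that the small ring of partner B would find relief as C7 and C8 go toward tetrahedral carbons. It therefore expected a low barrier and a step that gives off much energy. From that, the forecaster concluded that the transition state should be early, with both new bonds still long. On the two lengths, the forecaster argued that the carbon end of partner A would be the more nucleophilic end and would carry the larger frontier-orbital coefficient. With a symmetric partner B, it thought that any unevenness should come from partner A itself. So C4-C8 was expected to be the shorter contact, and N2-C7 was expected to be the longer one. The forecaster thought that the ethyl group on C4 would not reverse that ordering.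

Turn to the calculation. Where do the reacting atoms stand at the saddle point? They form a ring of five atoms, and the optimised structure has C4-C8 measuring 2.45 Å at the transition state. The forecast of 2.20 Å for C4-C8 came out 0.25 Å too short. And the other contact? There the same geometry shows N2-C7 measuring 2.51 Å. On the nitrogen end, the forecast of 2.45 Å for N2-C7 came out 0.06 Å too short, which counts as a hit. For scale, follow the path to its end, where you meet C4-C8 measuring 1.50 Å at the product end of the path and N2-C7 measuring 1.44 Å.

Lengths are one way to look at a bond; bond orders are another. A word on definitions: the charges are IAO charges and the bond orders are of Wiberg's kind, in the IAO basis, at B3LYP-D3(BJ)/def2-SVP. With that settled, the bond order of C4-C8 at the transition state, 0.18, and that of N2-C7, 0.16, are about the same. How much of the way is that? On average the two forming bonds stand at 15% of their change in bond order at the transition state. The double bond of partner B can be asked the same question, and the saddle point has a C8-C7 bond order of 1.74. As for where the saddle point lies on the path, the blind forecast that the transition state would be early holds: the transition state is early.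

You may also ask which way charge flows between the two. In the calculation, partner A has given up 0.08 e of charge at the transition state. The frontier orbitals can be set beside this: the gap from the HOMO of partner A to the LUMO of partner B at B3LYP-D3(BJ)/def2-SVP, 5.8 eV, is smaller than the gap from the HOMO of partner B to the LUMO of partner A at B3LYP-D3(BJ)/def2-SVP, 6.7 eV.

That leaves the energies, and they need a convention: energies are given in electronic energy at ωB97X-D/def2-TZVP//B3LYP-D3(BJ)/def2-SVP in the gas phase, unless something else is named, and a barrier is counted from the complex of the two partners. What does the whole step give off? The path ends with a -91.1 kcal/mol reaction energy in electronic energy between the minima at the two ends of the path at ωB97X-D/def2-TZVP//B3LYP-D3(BJ)/def2-SVP in the gas phase. How high is the climb out of the complex? Several levels were tried on the same geometries, and the barrier in electronic energy above the complex of the two partners in the gas phase, always with the saddle point and the minima on both sides as optimised at B3LYP-D3(BJ)/def2-SVP, comes to 2.9 kcal/mol at B3LYP-D3(BJ)/def2-SVP, 3.8 kcal/mol at B3LYP-D3(BJ)/def2-TZVP, 2.1 kcal/mol at PBE0-D3(BJ)/def2-SVP, 4.9 kcal/mol at ωB97X-D/6-311+G(d,p) and 5.5 kcal/mol at ωB97X-D/def2-TZVP. The blind forecast of 9.0 kcal/mol for the barrier in electronic energy above the complex of the two partners at ωB97X-D/def2-TZVP//B3LYP-D3(BJ)/def2-SVP in the gas phase came out 3.5 kcal/mol too high.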